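`N#CC[N:4]=[N+:8]=[N-:1].C[C:2]#[C:3]c1ccccn1`

We start with what is drawn on the board: a cyanomethyl group sits on N4 of the azide, N1 is the bare terminal nitrogen, and N8 stands between them. On the alkyne, C2 carries a methyl group and C3 carries a pyridyl ring. Written out in full, the step we are looking at is `N#CC[N:4]=[N+:8]=[N-:1].C[C:2]#[C:3]c1ccccn1>>C[c:2]1[n:4](CC#N)[n:8][n:1][c:3]1-c1ccccn1`. Two bonds form, N4-C2 and N1-C3. The product holds a five-membered ring of three nitrogens and two carbons, with the pyridyl ring still attached.

The step drawn here, read from left to right, is a 1,3-dipolar cycloaddition of an azide to an alkyne.

Before we look at any energies, let us go through what a forecaster made of these structures. The forecaster reasoned that the azide would donate from its filled orbital into the empty orbital of the alkyne. It reasoned that the pyridyl ring would lower that empty orbital. The cyano group should make the azide a poorer donor and so push the barrier up. An internal alkyne was expected to pass through a tighter transition state than a terminal one. For the far end of the step, the forecaster reasoned that turning a triple bond and an azide cumulene into a triazole with two new bonds should release energy. It expected the pyridyl ring to lose its conjugation with the alkyne and to regain part of that conjugation with the triazole.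

Now we want a number for the climb. What follows is electronic energy at ωB97M-V/def2-TZVP on geometries from B3LYP-D3(BJ)/def2-SVP in the gas phase, with each barrier counted from the separated molecules, wherever nothing else is named. The calculation gives a barrier of 19.8 kcal/mol above the separated molecules, in electronic energy at ωB97M-V/def2-TZVP//B3LYP-D3(BJ)/def2-SVP in the gas phase. As for the climb itself, the blind forecast of 27.0 kcal/mol for the barrier in electronic energy above the separated molecules at ωB97M-V/def2-TZVP//B3LYP-D3(BJ)/def2-SVP in the gas phase proved 7.2 kcal/mol too high.

Let us keep those same geometries and change only the method behind the energy. With the saddle point and the minima on both sides kept as optimised at B3LYP-D3(BJ)/def2-SVP, the barrier in electronic energy above the separated molecules in the gas phase comes to 14.1 kcal/mol at B3LYP-D3(BJ)/def2-SVP, 23.0 kcal/mol at M06-2X/def2-TZVP, 22.2 kcal/mol at ωB97X-D/def2-TZVP and 19.8 kcal/mol at ωB97M-V/def2-TZVP. We can set two of those entries against the method that made the geometries. With B3LYP-D3(BJ)/def2-SVP as the reference, M06-2X/def2-TZVP//B3LYP-D3(BJ)/def2-SVP gives a barrier, counted from the separated molecules, that is 8.9 kcal/mol higher, in electronic energy in the gas phase. Beside that entry we write the second one: with B3LYP-D3(BJ)/def2-SVP as the reference, ωB97X-D/def2-TZVP//B3LYP-D3(BJ)/def2-SVP gives a barrier, counted from the separated molecules, that is 8.1 kcal/mol higher, in electronic energy in the gas phase.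

Next we wrap the molecules in a continuum, one solvent at a time and two models for each. At B3LYP-D3(BJ)/def2-SVP, in electronic energy, a conductor-like polarizable continuum model of acetonitrile in place of the gas phase raises the barrier, counted from the separated molecules, by 2.3 kcal/mol. With the second model of that solvent, at B3LYP-D3(BJ)/def2-SVP, in electronic energy, the SMD (solvation model based on density) continuum model of acetonitrile in place of the gas phase raises the barrier, counted from the separated molecules, by 1.4 kcal/mol. Turning to the other solvent, at B3LYP-D3(BJ)/def2-SVP, in electronic energy, a conductor-like polarizable continuum model of toluene in place of the gas phase raises the barrier, counted from the separated molecules, by 1.3 kcal/mol. Its second model completes the set: at B3LYP-D3(BJ)/def2-SVP, in electronic energy, the SMD (solvation model based on density) continuum model of toluene in place of the gas phase moves the barrier, counted from the separated molecules, by 0.4 kcal/mol: the two values count as about the same.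

Where does the step lead, once the ring has closed? The step has a reaction energy that comes to -78.1 kcal/mol between the separate, relaxed molecules of the two sides, in electronic energy at ωB97M-V/def2-TZVP//B3LYP-D3(BJ)/def2-SVP in the gas phase. The blind forecast of -60.0 kcal/mol for the reaction energy in electronic energy between the separate, relaxed molecules of the two sides at ωB97M-V/def2-TZVP//B3LYP-D3(BJ)/def2-SVP in the gas phase proved 18.1 kcal/mol too high. The path has a reaction energy that comes to -73.0 kcal/mol between the minima at the two ends of the path, in electronic energy at ωB97M-V/def2-TZVP//B3LYP-D3(BJ)/def2-SVP in the gas phase. The geometry's own method has a reaction energy that comes to -72.3 kcal/mol between the minima at the two ends of the path, in electronic energy at B3LYP-D3(BJ)/def2-SVP in the gas phase.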